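Notes to self on the exo cycloaddition, starting at the reactant end, where the partners are still two separate molecules. Endo and exo go by the alkene's methyl group here, and not by its ether group. The ylide is `C/[N+:3]([CH2-:6])=[CH:2]/C#N`. N3 carries the formal positive charge and a methyl group, C6 is the methylene end with the formal negative charge, and C2 is the other carbon on N3, drawn with a double bond to it and bearing the cyano group. The alkene is `CO/[CH:7]=[CH:1]/C`. C7 carries the methoxy group, C1 carries a methyl group, and the two are joined by a double bond.

The product is `CO[C@@H:7]1[CH2:6][N:3](C)[C@@H:2](C#N)[C@H:1]1C`, a five-membered ring made of C7, C6, N3, C2 and C1. Reading the two sides against each other: C2-C1 forms and C6-C7 forms. C1-C7 and N3-C2 each drop to a single bond, and the formal charges on N3 and C6 vanish. That is the whole bookkeeping, so a ring closes from two open chains in one reaction step.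

Questions to carry along the path. Does the path have one stage or several? Where in the stretch of bond change does the transition state sit? How long are the two new bonds at the points I look at, and what are their bond orders there? How high is the barrier?

Conventions, so I do not mix things up later: bond orders are Wiberg bond orders in the IAO basis. Also, unless something else is named, an energy here is an electronic energy at B3LYP-D3(BJ)/def2-SVP in the gas phase, and a barrier is counted from the complex of the two partners.

On the overall form of the path, the path runs in one stage. For the place of the saddle point, the transition state lies at 36% of the stretch of the path in which the bonds change, and judged by how far the bond changes have come, the transition state is early.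

The climb to that saddle point comes out as a 10.4 kcal/mol barrier in electronic energy above the complex of the two partners at B3LYP-D3(BJ)/def2-SVP in the gas phase. A single-point energy on the same geometries gives a 12.2 kcal/mol barrier in electronic energy above the complex of the two partners at ωB97M-V/def2-TZVP//B3LYP-D3(BJ)/def2-SVP in the gas phase.

Now a point past the saddle, to look at the two carbon-carbon contacts that are closing the ring and at the energy there. In the calculation, 49% into the stretch of the path in which the bonds change, the electronic energy at B3LYP-D3(BJ)/def2-SVP in the gas phase stands at 7.8 kcal/mol above the complex of the two partners; C2-C1 is 2.42 Å long (bond order 0.40), C6-C7 is 2.04 Å long (0.57).

How far along does each new bond reach the middle of its own change? For one, C6-C7 is half changed at 44% of the stretch of the path in which the bonds change. For the other, C2-C1 is half changed at 55% of that stretch.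

Next thing to look at is the product end of the stretch: the same two distances, the same two bond orders, and where the energy stands relative to the starting complex. At that end, 100% into the stretch of the path in which the bonds change, the electronic energy at B3LYP-D3(BJ)/def2-SVP in the gas phase stands at 33.1 kcal/mol below the complex of the two partners; C2-C1 is 1.78 Å long (bond order 0.86), C6-C7 is 1.56 Å long (0.96).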